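`C[C:1](O[C:7](N)=[C:6](C)C)=[O:4]`

Which bonds have to be made and broken here: C7-C1, C6-O4, C7-C6 and C1-O4? You can find all four in `C[C:1](O[C:7](N)=[C:6](C)C)=[O:4]>>C[C:1]12O[C:7]1(N)[C:6](C)(C)[O:4]2`. A class here gathers steps in which the same bonds change; in this step a carbon-carbon bond forms, a carbon-oxygen bond forms, a carbon-carbon double bond becomes a single bond and a carbon-oxygen double bond becomes a single bond; its fellow members are steps that start from one molecule, from a public data set, recomputed here. Of a structure only the changing bonds, and which of them have an atom in common, decide on membership; 9 non-hydrogen atoms is the largest member's size. What are you looking at on the left? It is one open-chain molecule, an acetate ester. C1 is the carbonyl carbon: it carries a methyl group, the double bond to O4 and a single bond to an oxygen atom, and that oxygen links C1 to C7. What else sits on C7? It has an amino group and the double bond to C6, and C6 carries two methyl groups. Which ends meet? C7 meets the carbonyl carbon C1, and C6 meets O4: C7-C1 forms and C6-O4 forms, while C7-C6 and C1-O4 each drop to a single bond. At the saddle point the reacting atoms form a ring of four atoms. And the product? It has two fused rings that share the new C7-C1 bond: a three-membered ring closed by the linking oxygen and a four-membered ring closed through O4 and C6. C1 now bears two oxygen atoms, C7 the amino group and one oxygen, and C6 two methyl groups and O4. Both barriers are electronic energies in the gas phase, counted from the minimum at the reactant end of the path, on geometries from B3LYP-D3(BJ)/def2-SVP. 78.6 kcal/mol at M06-2X/def2-TZVP, 75.6 kcal/mol at ωB97M-V/def2-TZVP: this step's barrier moves by -3.0 kcal/mol between the two. For that change the class's median is -1.8 kcal/mol over 118 steps computed alike; eight of ten lie between -2.7 kcal/mol and -0.7 kcal/mol; this step lies under the lower end of that span. For a next step of this class computed alike, add the class's median to its barrier at M06-2X/def2-TZVP and allow 1.1 kcal/mol either way for the barrier at ωB97M-V/def2-TZVP: eight of ten or more of the counted steps lay inside. For this step the sum of 78.6 kcal/mol and the median is 76.8 kcal/mol; the barrier at ωB97M-V/def2-TZVP is 75.6 kcal/mol, 1.2 kcal/mol away, outside the allowance; without the median the distance is 3.0 kcal/mol. The 118 steps counted include this step.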